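Question: which bonds change when the ring in `COC(=O)O[C:6]1=[CH:9][C@H:8](c2ccccc2)[N:1]=[N:4][CH2:2]1>>COC(=O)O[C:6](/[CH:9]=[CH:8]/c1ccccc1)=[CH2:2].[N:1]#[N:4]` gives up dinitrogen, and what barrier does this step have?

C8 bears a phenyl group and one hydrogen, and as drawn it is a stereocentre; it is joined to C9 and to N1. C2 is a methylene group joined to N4 and to C6. C6 bears the methoxycarbonyloxy group through an oxygen atom, and C9 bears one hydrogen. The reactant `COC(=O)O[C:6]1=[CH:9][C@H:8](c2ccccc2)[N:1]=[N:4][CH2:2]1` has a six-membered ring, made up of C6, C9, C8, N1, N4 and C2. It holds two double bonds: one between C6 and C9, and one between N1 and N4. The phenyl group stands on one carbon next to the azo unit, the methylene group is the carbon next to its other end, and the methoxycarbonyloxy group lies on the alkene carbon bonded to that methylene group.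

As drawn, from left to right, this step is a retro-Diels-Alder loss of dinitrogen from a 3,6-dihydropyridazine to a diene.

Two ring bonds break: C8-N1 and C2-N4. These are the sole links between the nitrogen pair and the carbon atoms of the ring. N1 and N4 leave as dinitrogen, `[N:1]#[N:4]`, and N4-N1 rises to a triple bond. In the same step, C8-C9 rises to a double bond, C6-C2 rises to a double bond, and C9-C6 drops to a single bond.

The ring is gone, and the open chain of the diene `[CH2:2]=[C:6](/[CH:9]=[CH:8]/c1ccccc1)OC(=O)OC` takes its place. Its new double bonds are C6-C2 and C8-C9. C2 is a terminal methylene group, C6 keeps the methoxycarbonyloxy group, and C8 is an alkene carbon bearing the phenyl group and one hydrogen, drawn trans.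

In this class one molecule passes through the saddle point; level, geometries and harmonic frequencies: B3LYP-D3(BJ)/def2-SVP; an ideal gas, 298.15 K, 1 atm; barriers count from the reactant at its lowest located minimum. A Gibbs free energy of activation adds to the electronic barrier the changes in zero-point energy, thermal enthalpy and, times minus the temperature, entropy. 8.6 kcal/mol in electronic energy, 6.3 kcal/mol in free energy: a correction of -2.3 kcal/mol. By itself the entropy term is -0.5 kcal/mol: on one molecule's way to the saddle point, translation and nearly all rotation stay as they were. Over 337 counted reactions of the class: a median of -1.9 kcal/mol, -2.3 kcal/mol to -1.3 kcal/mol for four in five; here it lies at the lower end of that range. Among these reactions a correction of -1.9 kcal/mol brought the electronic barrier to the one in free energy, within a margin of 0.6 kcal/mol, in at least four cases in five. 8.6 kcal/mol less 1.9 kcal/mol leaves 6.7 kcal/mol; computed: 6.3 kcal/mol; the gap, 0.4 kcal/mol, lies inside the margin.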